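Let us start with what the forecaster had on the desk. It saw the open chain `C/[C:7](N)=[C:6](O)\[CH:9]=[N:2]/O` and the ring `C[C@:7]1(N)[N:2](O)[CH:9]=[C:6]1O`, it was told which bonds change, and it knew the method and the medium. It saw no energy, no distance and no bond order. Keep that in mind while you read the structures yourself.

What do the drawings say? The chain runs C7, C6, C9, N2. C7 carries a methyl group and an amino group, C6 carries a hydroxyl group, C9 carries a hydrogen, and N2 carries the hydroxyl group of the oxime. In the product C7-N2 forms, and the molecule as drawn has a ring of four atoms. C6-C7 drops to a single bond, C6-C9 rises to a double bond, and C9-N2 drops to a single bond. One new bond, then, and three bonds that shift their order around it.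

How did the forecaster get from there to numbers? The forecaster reasoned that closing so small a ring would cost the chain its conjugation. It thought that the two end atoms would have to pyramidalise while still apart, and that this should put the saddle point high. The forecaster judged that the amino and hydroxyl groups would stabilise the open chain and would do nothing for the ring. It reasoned that the lone pair on nitrogen might assist the new bond slightly. For the distance, the forecaster argued that the small ring would force the ends close together before bonding had come along. For the position, it expected a product less stable than the chain, and it reasoned that this should push the saddle point toward the product side.

Now to the calculation, and geometry comes before energy. The reacting atoms form a ring of four atoms at the saddle point, and the path has a single stage. The vibration that carries the molecule over the top appears as a single imaginary frequency of 403i cm-1. How close are the two ends there? The optimised saddle point has C7-N2 measuring 2.27 Å at the transition state, against C7-N2 measuring 1.57 Å at the product end of the path. On that distance, the blind forecast of 2.05 Å for C7-N2 at the transition state was 0.22 Å too short.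

How much of a bond is it at that point? One convention before you read on: bond orders are Wiberg bond orders in the IAO basis and charges are IAO charges, at B3LYP-D3(BJ)/def2-SVP. The saddle point shows C7-N2 with a bond order of 0.38 at the transition state, and C7-N2 stands at 40% of its change in bond order. Around the ring you find C6-C7 with a bond order of 1.16, C6-C9 with a bond order of 1.54 and C9-N2 with a bond order of 1.30. The charges at the two ends can be read in pairs. For carbon there is C7 with a charge of 0.04 e at the reactant end of the path and C7 with a charge of 0.15 e at the transition state. For nitrogen there is N2 with a charge of -0.11 e at the reactant end of the path and N2 with a charge of -0.22 e at the transition state. Where on the path does the saddle point stand? The blind forecast that the transition state would be late does not hold: this is an early transition state.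

That leaves the energies, and here too a convention is due: energies are given in electronic energy at ωB97M-V/def2-TZVP//B3LYP-D3(BJ)/def2-SVP in the gas phase, unless something else is named, and a barrier is counted from the minimum at the reactant end of the path. The ring, set against the chain, comes with a reaction energy of 17.5 kcal/mol in electronic energy between the minima at the two ends of the path at ωB97M-V/def2-TZVP//B3LYP-D3(BJ)/def2-SVP in the gas phase. And how high is the top? You can look at it with other functionals on the same geometries, which yields a barrier in electronic energy above the minimum at the reactant end of the path at B3LYP-D3(BJ)/def2-SVP in the gas phase that comes to 52.0 kcal/mol. A second look brings a barrier in electronic energy above the minimum at the reactant end of the path at M06-2X/def2-TZVP//B3LYP-D3(BJ)/def2-SVP in the gas phase that comes to 55.1 kcal/mol. The value to carry away is a barrier in electronic energy above the minimum at the reactant end of the path at ωB97M-V/def2-TZVP//B3LYP-D3(BJ)/def2-SVP in the gas phase that comes to 53.2 kcal/mol. Set beside that number, the blind forecast of 38.0 kcal/mol for the barrier in electronic energy above the minimum at the reactant end of the path at ωB97M-V/def2-TZVP//B3LYP-D3(BJ)/def2-SVP in the gas phase was 15.2 kcal/mol too low.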